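Student: I have only the two structures in front of me, so how do I work out what this step does and how high its barrier is?

Tutor: Let us take it slowly, and begin with the drawing itself: `CC[N+:4](=[CH2:5])[O-:1].FC(F)(F)OC[C:7]#[CH:2]>>CC[N:4]1[CH2:5][CH:2]=[C:7](COC(F)(F)F)[O:1]1`. On the left, N4 carries an ethyl group and the formal positive charge. O1 is bonded to N4 and bears the formal negative charge. C5 is a methylene end, double-bonded to N4. In the second partner, C2 is the terminal carbon of the triple bond and holds a hydrogen, while C7 carries a methylene group, and that methylene links through an oxygen to a trifluoromethyl group.

The step drawn here, read from left to right, is a 1,3-dipolar cycloaddition of a nitrone to an alkyne.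

Now read across the arrow. Two bonds form, C5-C2 and O1-C7. C5-N4 drops to a single bond. C2-C7 is triple on the left and double on the right, and the side chain stays on C7. The drawn product has a five-membered ring and carries no formal charges. The ethyl group and the trifluoromethyl group are drawn alike on both sides.

Anyone can read those facts from the structures. The drawing leaves some things open, and each of them gets its own question below. Two conventions come in here. Unless something else is named, barriers are counted from the complex of the two partners and given in electronic energy, in the gas phase, at B3LYP-D3(BJ)/def2-SVP. Also, bond orders are Wiberg bond orders in the IAO basis.

Now we walk along the path from the reactant end, with an eye on the atoms C5, C2, O1 and C7. Where does the transition state lie? The transition state lies at 39% of the stretch of the path in which the bonds change. For C5-C2 and O1-C7, the point at 39% of the stretch of the path in which the bonds change has an electronic energy at B3LYP-D3(BJ)/def2-SVP in the gas phase of 12.6 kcal/mol above the complex of the two partners, with 2.12 Å for C5-C2 (bond order 0.38), 2.18 Å for O1-C7 (0.28).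

How high is the climb to that point? The calculation finds a barrier that comes to 12.6 kcal/mol in electronic energy above the complex of the two partners at B3LYP-D3(BJ)/def2-SVP in the gas phase. Beside it stands a barrier that comes to 16.2 kcal/mol in electronic energy above the complex of the two partners at ωB97M-V/def2-TZVP//B3LYP-D3(BJ)/def2-SVP in the gas phase.

How far have the two forming bonds come at the transition state? The two forming bonds have made 32% of their change in bond order at the transition state, on average: by that measure (under 40% early, over 60% late) it is early; where it lies on the way, in per cent of the stretch, is another measure. The path has a single stage.

Then look once more at C5-C2 and O1-C7: the point at 100% of the stretch of the path in which the bonds change has an electronic energy at B3LYP-D3(BJ)/def2-SVP in the gas phase of 31.2 kcal/mol below the complex of the two partners, with 1.54 Å for C5-C2 (bond order 0.99), 1.44 Å for O1-C7 (0.98). The path goes on beyond the point at 100% of that stretch: the energy there is still 12.4 kcal/mol above the minimum at the product end of the path. The computed step has a -43.6 kcal/mol reaction energy in electronic energy between the minima at the two ends of the path at B3LYP-D3(BJ)/def2-SVP in the gas phase.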